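Question: which bonds change in `C[CH:5]=[C:9]=O.O=[C:4]=[CH:6]C(F)(F)F>>C[C@H:5]1[C:9](=O)[C@H:6](C(F)(F)F)[C:4]1=O`, how high is the barrier of this step, and where does it stand among its class?

Answer: in `C[CH:5]=[C:9]=O` a methyl group and one hydrogen sit on C5, and a double bond joins C5 to C9, which holds an oxygen by a further double bond. In `O=[C:4]=[CH:6]C(F)(F)F` a trifluoromethyl group and one hydrogen sit on C6, and a double bond joins C6 to C4, which likewise holds an oxygen by a further double bond. The step drawn here, read from left to right, is a [2+2] cycloaddition of two ketenes to a cyclobutane-1,3-dione.

Among the four reacting carbons, C5 and C6 bear the substituents, while C9 and C4 bear the oxygens. The two molecules join crosswise, and two bonds form. C5-C4 forms, so the carbon with the methyl group attaches to the carbonyl carbon of the other molecule. C9-C6 forms too, and it links the carbonyl carbon of the methyl-bearing molecule to the carbon with the trifluoromethyl group. Within the molecules, C5-C9 drops to a single bond, and C6-C4 drops to a single bond.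

New in `C[C@H:5]1[C:9](=O)[C@H:6](C(F)(F)F)[C:4]1=O` is a four-membered ring of carbon atoms, with the two carbonyl groups opposite each other. C5 now bears the methyl group, one hydrogen and ring bonds to C9 and C4. C6 now bears the trifluoromethyl group, one hydrogen and ring bonds to C9 and C4. C9 and C4 each keep their oxygen, now as ketone groups, and C5 and C6 are drawn as stereocentres.

Geometries from B3LYP-D3(BJ)/def2-SVP; on them electronic energies in the gas phase, barriers from the separated molecules. The barrier of this step: 17.2 kcal/mol at M06-2X/def2-TZVP; 15.8 kcal/mol at ωB97M-V/def2-TZVP; the move, -1.4 kcal/mol. The class's own record, 99 steps computed alike: a median move of -0.4 kcal/mol, eight of ten from -1.3 kcal/mol to +0.2 kcal/mol: this step lies under the lower end of that span. Between M06-2X/def2-TZVP and ωB97M-V/def2-TZVP the class's median move is small, -0.4 kcal/mol: on a next step of this class computed alike it is the allowance that counts: 0.9 kcal/mol around the barrier at M06-2X/def2-TZVP with the median added, as in eight of ten or more of these steps. For this step the sum did not come within the allowance: 16.8 kcal/mol, 1.0 kcal/mol from its barrier at ωB97M-V/def2-TZVP.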